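Start with the drawing, and read the groups on and next to its reacting atoms: `COC(=O)[N-:7][N+:9](C)=[CH2:2].FC(F)[C:6]#[CH:4]>>COC(=O)[N:7]1[N:9](C)[CH2:2][CH:4]=[C:6]1C(F)F`. As drawn, from left to right, this step is a 1,3-dipolar cycloaddition of an azomethine imine to an alkyne.

What do you see on the left? The azomethine imine `[CH2:2]=[N+:9](C)[N-:7]C(=O)OC` carries a formal negative charge on N7 and a formal positive charge on N9. N7 bears the methoxycarbonyl group, N9 bears a methyl group, and N9 is double-bonded to C2, a methylene end. And the partner? The alkyne `[CH:4]#[C:6]C(F)F` has a triple bond between C4 and C6: C4 carries one hydrogen, and C6 carries the difluoromethyl group.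

Now the right side. The product `COC(=O)[N:7]1[C:6](C(F)F)=[CH:4][CH2:2][N:9]1C` is a neutral five-membered ring with two adjacent nitrogens. Which bonds are new there? You can count two. C2-C4 forms between the methylene end and the hydrogen-bearing alkyne carbon, and N7-C6 forms between the nitrogen with the methoxycarbonyl group and the carbon with the difluoromethyl group. Which bonds are gone? None breaks outright. C2-N9 drops to a single bond, and C4-C6, a triple bond on the left, is the ring's double bond on the right.

Electronic energies in the gas phase are used throughout; each reaction energy is taken between the separate, relaxed molecules of the two sides; the two levels differ in how the energy is computed, not in the structures: the geometries are those of B3LYP-D3(BJ)/def2-SVP. At B3LYP-D3(BJ)/def2-SVP this step's reaction energy is -73.0 kcal/mol; at B3LYP-D3(BJ)/def2-TZVP it is -63.1 kcal/mol: a shift of +9.9 kcal/mol. Within the class, over 448 counted steps, the median shift is +9.2 kcal/mol and eight of ten fall between +8.2 kcal/mol and +10.2 kcal/mol; this step is not among those counted; it lies inside that span. For a further step in this class, add 9.2 kcal/mol to its reaction energy at B3LYP-D3(BJ)/def2-SVP to estimate the one at B3LYP-D3(BJ)/def2-TZVP, allowing 1.0 kcal/mol (how far that span reaches from its median); what the margin covers is the shift's spread among the counted steps, not the error of either level. This step by the rule: -73.0 kcal/mol plus 9.2 kcal/mol comes to -63.8 kcal/mol, against -63.1 kcal/mol at B3LYP-D3(BJ)/def2-TZVP, a gap of 0.7 kcal/mol, inside the margin; taken over unchanged, the value at B3LYP-D3(BJ)/def2-SVP would lie 9.9 kcal/mol from the one at B3LYP-D3(BJ)/def2-TZVP.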